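`CC(=O)[CH:6]=[N+:9]=[N-:3].CO/[CH:7]=[CH:1]/C`

On C6 of the diazo ketone `CC(=O)[CH:6]=[N+:9]=[N-:3]` sit an acetyl group and one hydrogen. C6 starts a chain of three atoms, C6, N9 and N3, drawn with two double bonds, a formal plus on N9 and a formal minus on N3. The enol ether `CO/[CH:7]=[CH:1]/C` brings two reacting carbons: C7 carries the methoxy group and one hydrogen, C1 carries the methyl group and one hydrogen, and the methoxy and methyl groups are drawn trans across the C1-C7 double bond.

Where do the ends of the chain go? Take the product as drawn, `CO[C@H:7]1[N:3]=[N:9][C@@H:6](C(C)=O)[C@@H:1]1C`: N3 is bonded to C7, C6 is bonded to C1, and C7 and C1 are still bonded to each other. The product's ring has five members: C7, N3, N9, C6 and C1. So the methoxy carbon ends up on the nitrogen end of the chain, and the methyl-bearing carbon ends up on the acetyl-bearing end.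

Now the bookkeeping. Two bonds form, C6-C1 and N3-C7, in the same step. C6-N9 drops to a single bond, and C1-C7 drops to a single bond. N9-N3 is a double bond in both drawings, and the formal charges on N9 and N3 are gone in the product. Nothing leaves: both nitrogens stay in the ring. C6, C1 and C7 each carry one hydrogen in the product and are each drawn with a defined configuration. At the saddle point the reacting atoms form a ring of five atoms, and the acetyl carbonyl group is s-trans to the reacting C6-N9 double bond.

How high is the barrier of this step?

Each number in a solvent rests on single points at the gas-phase geometries, in electronic energy at B3LYP-D3(BJ)/def2-SVP, and is set against the gas phase; the barrier is counted from the complex of the two partners; up to 0.5 kcal/mol counts as about the same.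

The calculation finds a barrier of 23.6 kcal/mol in the gas phase for this step.

In the conductor-like model acetonitrile raises the barrier by 0.7 kcal/mol and toluene raises it by 0.3 kcal/mol: the second counts as about the same as in the gas phase.

C6 keeps its acetyl group through this step, and C7 keeps its methoxy group.

In SMD acetonitrile raises the barrier by 0.2 kcal/mol and toluene lowers it by 0.1 kcal/mol: both count as about the same as in the gas phase.

For each solvent the two continuum models, the conductor-like one and SMD, give barriers within 0.5 kcal/mol of each other.

By charge is meant the IAO charge.

The labelled atoms are C6, N9 and N3 of the diazo chain and C7 and C1 of the enol ether, and at them C6-C1 forms, N3-C7 forms, C6-N9 drops to a single bond and C1-C7 drops to a single bond.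

The labelled atoms bear 0.26 e less charge, whatever its sign, at the transition state than at the reactant end of the path.

Take 100 steps computed alike whose labelled atoms bear over 0.10 e less charge, signs aside, at the transition state: acetonitrile in the conductor-like model lowers the barrier in 31 of them, leaves it about the same in 36 and raises it in 33; this step is among the 33 with the higher barrier; in SMD acetonitrile leaves this step's barrier about the same.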